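As a synthetic chemist, I start with what sits on the carbons that react: `N#C[C:7]1=[C:2](Oc2ccccc2)[C@H:8]2O[C@@H:1]1[CH:6]=[CH:4]2>>N#C[C:7]#[C:2]Oc1ccccc1.o1[cH:8][cH:4][cH:6][cH:1]1`. In the reactant, C7 carries a cyano group and C2 carries a phenoxy group, attached through its oxygen. These two carbons are joined by a double bond, and neither bears a hydrogen. C7 is also bonded to C1, and C2 is bonded to C8. C1 and C8 are the two bridgehead carbons: each bears one hydrogen, and each is bonded to the same bridging oxygen. Next to them stand C6 and C4, which bear one hydrogen each and are joined by the other double bond of the molecule. C6 is attached to C1, and C4 is attached to C8. The cyano end of the substituted double bond therefore faces C1 in the drawing, and the phenoxy end faces C8. The carbon skeleton is a six-membered ring, spanned by the oxygen bridge.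

The step drawn here, read from left to right, is a retro-Diels-Alder loss of an alkyne from a 7-oxanorbornadiene to a furan.

Now to the bonds, read straight from the two sides of the arrow. Two bonds break, C8-C2 and C1-C7. These are the two links that tie the substituted pair of carbons to the rest of the skeleton, so cutting them gives two molecules from one. The pair C7 and C2 leaves with its cyano and phenoxy groups still attached, and the double bond between those carbons becomes the triple bond of the alkyne. The other part keeps C8, C4, C6, C1 and the bridging oxygen, which now make up the five-membered ring of furan. In that ring, C8-C4 rises to a double bond and C6-C1 rises to a double bond, while C4-C6 drops to a single bond. Each of these four ring carbons keeps its hydrogen, and the oxygen keeps both its carbon neighbours. The phenyl ring and the cyano group are drawn the same on both sides of the arrow. All three species are neutral as drawn.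

Counted from the minimum at the reactant end of the path, the energies are electronic, at B3LYP-D3(BJ)/def2-SVP in the gas phase; how far a bond has come is measured by the share made of its change in Wiberg bond order from end to end of the path. 35.3 kcal/mol up to the saddle point, +13.8 kcal/mol from end to end of the path. The saddle point has C8-C2 at 1.90 Å (bond order 0.49) and C1-C7 at 2.56 Å (bond order 0.21). There the two breaking bonds have come 63% of their way on the mean; in its class, 181 steps computed alike, the median is 60% and eight of ten lie between 59% and 63%: this step lies at the upper edge of that span, within a point of its end. Up to a reaction energy of +11.1 kcal/mol, their median, these steps make up the less uphill half, with saddle points at a median of 60%; the other half at 61%: within a point of each other: in this class the two halves do not part; this step is of the more uphill half. Taken class by class, 116 classes computed alike: the classes' saddle points lie at a median of 27% in the third with the most downhill median reaction energies (-107.7 kcal/mol to -31.9 kcal/mol), 40% in the middle third, 51% in the third at the uphill end (-6.0 kcal/mol to +37.8 kcal/mol); this step's class, at +11.1 kcal/mol, belongs to the last third; for related steps textbooks know this direction, the more downhill the earlier the saddle point, as the Hammond postulate. A next step of this step's class has 3 points to allow for around the class's median: eight of ten or more of its steps keep within that. On the same geometries the more reliable ωB97M-V/def2-TZVP gives this step a barrier of 45.5 kcal/mol and a reaction energy of +20.9 kcal/mol. At ωB97M-V/def2-TZVP the median reaction energy for this step's class would be about +14 kcal/mol in place of +11.1 kcal/mol.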